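The bonds that have to be made and reordered are read by their atom labels from the reaction `O=c1o[cH:3][c:8](C(F)(F)F)[cH:4][cH:6]1.c1ccc([C:9]#[CH:2])nc1>>O=C1O[C@@H:3]2[C:8](C(F)(F)F)=[CH:4][C@H:6]1[CH:2]=[C:9]2c1ccccn1`. The step drawn here, read from left to right, is a Diels-Alder reaction of a 2-pyrone with an alkyne. The pyrone is a six-membered ring of five carbons and one oxygen. The ring oxygen is bonded to the unlabelled carbonyl carbon and to C3; from C3 the ring runs on through C8 and C4 to C6, and C6 is bonded back to the carbonyl carbon. C3, C4 and C6 each bear one hydrogen, and C8 bears the trifluoromethyl group. The diene unit runs from C3 to C6, with double bonds at C8-C3 and C6-C4. The alkyne is a pyridine with an ethynyl group on the carbon next to the ring nitrogen: C9 carries the pyridine ring, and C2 is the terminal carbon with its one hydrogen. Two bonds form: C6-C2 and C3-C9. The new bond at C6 ties the terminal alkyne carbon to the ring atom beside the carbonyl carbon, and the new bond at C3 ties the carbon carrying the pyridine to the ring atom beside the ring oxygen. C8-C3 and C6-C4 each drop to a single bond, C4-C8 rises to a double bond, and C2-C9, a triple bond in the alkyne, drops to a double bond. The product holds a new six-membered carbocycle of C3, C8, C4, C6, C2 and C9, with the lactone unit of ring oxygen and carbonyl carbon bridging C3 and C6. C3 now bears the ring oxygen, C8, C9 and one hydrogen; C6 bears the carbonyl carbon, C4, C2 and one hydrogen. Counted from the separated molecules: electronic energies, gas phase, geometries from B3LYP-D3(BJ)/def2-SVP throughout. Between B3LYP/def2-SVP and B3LYP-D3(BJ)/def2-SVP this step's barrier moves by -10.3 kcal/mol: from 24.4 kcal/mol to 14.1 kcal/mol. Its class, 30 steps computed alike, has a median of -10.4 kcal/mol for that change, with eight of ten from -11.1 kcal/mol to -9.5 kcal/mol: this step lies inside that span. Add the class's median to a barrier at B3LYP/def2-SVP: in eight of ten or more of these steps the sum lay within 0.9 kcal/mol of the barrier at B3LYP-D3(BJ)/def2-SVP; on a next step of the class allow for as much. For this step the sum is 14.0 kcal/mol and the barrier at B3LYP-D3(BJ)/def2-SVP 14.1 kcal/mol: 0.1 kcal/mol apart, within the allowance; without the median added the miss is 10.3 kcal/mol; this step is itself among the 30 steps counted.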